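Which bonds have to go? I read them off the step: `C[N:7]1[CH2:2][C@:9](C)(c2ccccc2Cl)[C:8]1=O>>C[N:7]=[C:8]=O.C[C:9](c1ccccc1Cl)=[CH2:2]`. C9-C8 breaks. C2-N7 breaks. C9-C2 rises to a double bond. N7-C8 rises to a double bond as well. The oxygen on C8 keeps its double bond. The reactant holds a four-membered ring. C9 carries a methyl group and a chlorophenyl group, N7 carries a methyl group, C2 is a methylene carbon and C8 is the carbonyl carbon.

The step drawn here, read from left to right, is a [2+2] cycloreversion of a beta-lactam to an alkene and an isocyanate.

So I have one saddle point to deal with. How high is it? And what do I mean by high: which kind of energy, which level, which medium? I commit to a convention before I touch a number. Unless something else is named, an energy here is an electronic energy at ωB97M-V/def2-TZVP on geometries from B3LYP-D3(BJ)/def2-SVP in the gas phase and a barrier is counted from the reactant at its lowest located minimum. On that convention the calculation gives a barrier of 61.4 kcal/mol at ωB97M-V/def2-TZVP//B3LYP-D3(BJ)/def2-SVP in the gas phase, in electronic energy, above the reactant at its lowest located minimum. That is my anchor.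

Now the kind of energy. I keep the same saddle point and the same minimum and swap only the quantity. Zero-point energy is the energy of vibration that a molecule keeps even in its lowest state. With that term in, I arrive at a barrier of 58.0 kcal/mol at ωB97M-V/def2-TZVP//B3LYP-D3(BJ)/def2-SVP in the gas phase, in electronic energy with zero-point energy, above the reactant at its lowest located minimum. Enthalpy is the next kind, and there I read a barrier of 58.5 kcal/mol at ωB97M-V/def2-TZVP//B3LYP-D3(BJ)/def2-SVP in the gas phase, in enthalpy, above the reactant at its lowest located minimum. Now free energy, in its plain harmonic form: I write down a barrier of 56.7 kcal/mol at ωB97M-V/def2-TZVP//B3LYP-D3(BJ)/def2-SVP in the gas phase, in free energy (harmonic, 1 atm), above the reactant at its lowest located minimum. I change only the standard state and get a barrier of 56.7 kcal/mol at ωB97M-V/def2-TZVP//B3LYP-D3(BJ)/def2-SVP in the gas phase, in free energy (harmonic, 1 M), above the reactant at its lowest located minimum. Back at the first standard state, I treat the low modes after Grimme and note a barrier of 57.4 kcal/mol at ωB97M-V/def2-TZVP//B3LYP-D3(BJ)/def2-SVP in the gas phase, in free energy (low modes after Grimme, 1 atm), above the reactant at its lowest located minimum. With those low modes and the second standard state, I note a barrier of 57.4 kcal/mol at ωB97M-V/def2-TZVP//B3LYP-D3(BJ)/def2-SVP in the gas phase, in free energy (low modes after Grimme, 1 M), above the reactant at its lowest located minimum.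

Next the level of theory. The geometries stay put, and only the energy evaluated on them changes. The barrier in electronic energy above the reactant at its lowest located minimum in the gas phase, always with the saddle point and the minima on both sides as optimised at B3LYP-D3(BJ)/def2-SVP, comes to 59.7 kcal/mol at B3LYP-D3(BJ)/def2-SVP, 54.4 kcal/mol at B3LYP-D3(BJ)/def2-TZVP, 61.6 kcal/mol at M06-2X/def2-TZVP, 63.4 kcal/mol at ωB97X-D/def2-TZVP and 61.4 kcal/mol at ωB97M-V/def2-TZVP. Each of those stands against the level that made the geometries, and I take the shifts one at a time. From B3LYP-D3(BJ)/def2-SVP to B3LYP-D3(BJ)/def2-TZVP//B3LYP-D3(BJ)/def2-SVP the barrier, counted from the reactant at its lowest located minimum, falls by 5.3 kcal/mol; both barriers are in electronic energy in the gas phase. Next, from B3LYP-D3(BJ)/def2-SVP to M06-2X/def2-TZVP//B3LYP-D3(BJ)/def2-SVP the barrier, counted from the reactant at its lowest located minimum, rises by 1.9 kcal/mol; both barriers are in electronic energy in the gas phase. Then, from B3LYP-D3(BJ)/def2-SVP to ωB97X-D/def2-TZVP//B3LYP-D3(BJ)/def2-SVP the barrier, counted from the reactant at its lowest located minimum, rises by 3.7 kcal/mol; both barriers are in electronic energy in the gas phase.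

Last comes the medium. I take the four continuum models in turn. Going from the gas phase to a conductor-like polarizable continuum model of acetonitrile at B3LYP-D3(BJ)/def2-SVP, in electronic energy, moves the barrier, counted from the reactant at its lowest located minimum, by 0.6 kcal/mol: the two values count as about the same. Next, going from the gas phase to the SMD (solvation model based on density) continuum model of acetonitrile at B3LYP-D3(BJ)/def2-SVP, in electronic energy, moves the barrier, counted from the reactant at its lowest located minimum, by 0.6 kcal/mol: the two values count as about the same. Then, going from the gas phase to a conductor-like polarizable continuum model of toluene at B3LYP-D3(BJ)/def2-SVP, in electronic energy, moves the barrier, counted from the reactant at its lowest located minimum, by 0.3 kcal/mol: the two values count as about the same. And finally, going from the gas phase to the SMD (solvation model based on density) continuum model of toluene at B3LYP-D3(BJ)/def2-SVP, in electronic energy, moves the barrier, counted from the reactant at its lowest located minimum, by 0.8 kcal/mol: the two values count as about the same.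

Where does the step lead? The path shows a 12.6 kcal/mol reaction energy at B3LYP-D3(BJ)/def2-SVP in the gas phase, in electronic energy, between the minima at the two ends of the path. It also shows a 14.3 kcal/mol reaction energy at ωB97M-V/def2-TZVP//B3LYP-D3(BJ)/def2-SVP in the gas phase, in electronic energy, between the minima at the two ends of the path.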